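Student: In `CS[CH:3]=[C:4]=O.CO[C:7](OC)=[CH2:8]>>CO[C:7]1(OC)[C:4](=O)[C@H:3](SC)[CH2:8]1`, which bonds have to change, and how high is the barrier?

Tutor: Two bonds have to be made, C3-C8 and C4-C7. C3-C4 drops to a single bond, and C7-C8 drops to a single bond. As drawn, from left to right, this step is a [2+2] cycloaddition of a ketene with an alkene to a cyclobutanone.

Take the two molecules on the left one at a time. In the ketene, C3 is double-bonded to C4, and C4 is double-bonded to its oxygen atom. C3 bears one hydrogen and a methylthio group, attached through sulfur. C4 bears nothing beyond C3 and that oxygen. In the alkene, C7 is double-bonded to C8. C7 bears two methoxy groups, each attached through its oxygen, and C8 is a methylene end with two hydrogens.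

Now read the pairing off the labels. Each new bond joins an atom of the ketene to an atom of the alkene. C3, the carbon with the methylthio group, pairs with the methylene end C8. C4, the carbon with the oxygen, pairs with C7, the carbon with the two methoxy groups. Every atom on the left stands again on the right.

The product has a new four-membered ring of carbon atoms, closed by C3-C8 and C4-C7. In it, C4 is a ketone carbon, C7 bears both methoxy groups, and C8 is a ring methylene. C3 bears the hydrogen and the methylthio group, and it is drawn as a stereocentre with one configuration.

Counted from the separated molecules: electronic energies, gas phase, geometries from B3LYP-D3(BJ)/def2-SVP throughout. The barrier of this step: 20.1 kcal/mol at B3LYP-D3(BJ)/def2-SVP; 28.8 kcal/mol at ωB97M-V/def2-TZVP; the move, +8.7 kcal/mol. For that change the class's median is +5.5 kcal/mol over 86 steps computed alike; eight of ten lie between +4.8 kcal/mol and +6.7 kcal/mol; this step lies over the upper end of that span. The barrier at B3LYP-D3(BJ)/def2-SVP with the class's median added came within 1.2 kcal/mol of the barrier at ωB97M-V/def2-TZVP in eight of ten or more of these steps: allow for as much on a next step of the class. Held against this step: the sum, 25.6 kcal/mol, lies 3.2 kcal/mol from the barrier at ωB97M-V/def2-TZVP, 28.8 kcal/mol: outside the allowance.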